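`C[Si](C)(C)C/C=[C:2]1/[CH2:3][C:4](=O)[O:8]1`

Let us start with what the drawing gives us. There is a four-membered ring made of C2, C3, C4 and O8. C2 carries an exocyclic double bond, and the carbon at the far end of that double bond bears a methylene with a trimethylsilyl group on it. C3 is a ring methylene, C4 carries the carbonyl oxygen, and O8 bridges C4 and C2. Here is the whole step on the board: `C[Si](C)(C)C/C=[C:2]1/[CH2:3][C:4](=O)[O:8]1>>C[Si](C)(C)CC=[C:2]=[CH2:3].O=[C:4]=[O:8]`.

The step drawn here, read from left to right, is a loss of carbon dioxide from a 4-alkylidene beta-lactone to an allene.

Reading the two sides, we have two bonds to break, C3-C4 and O8-C2. C3-C2 rises to a double bond and stays in the allene. C4-O8 rises to a double bond and leaves in the carbon dioxide.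

We optimise the saddle point and the minima on both sides at B3LYP-D3(BJ)/def2-SVP in the gas phase, and we take every other level as a single point on those geometries. How high does this saddle point stand? And how much does that number depend on the level we pick? Unless something else is named, an energy here is an electronic energy at B3LYP-D3(BJ)/def2-SVP in the gas phase, and a barrier is counted from the reactant at its lowest located minimum.

Let us go through the other levels one by one, shifts on the board now and the barriers themselves once those are written up. In electronic energy in the gas phase, the change from B3LYP-D3(BJ)/def2-SVP to B3LYP/6-31G(d)//B3LYP-D3(BJ)/def2-SVP moves the barrier, counted from the reactant at its lowest located minimum, by 0.4 kcal/mol, which counts as about the same. Beneath that we write the second entry: in electronic energy in the gas phase, the change from B3LYP-D3(BJ)/def2-SVP to B3LYP/def2-SVP//B3LYP-D3(BJ)/def2-SVP raises the barrier, counted from the reactant at its lowest located minimum, by 1.3 kcal/mol. The third entry brings a new name to the board: in electronic energy in the gas phase, the change from B3LYP-D3(BJ)/def2-SVP to PBE0-D3(BJ)/def2-SVP//B3LYP-D3(BJ)/def2-SVP raises the barrier, counted from the reactant at its lowest located minimum, by 5.5 kcal/mol. And for the remaining level, in electronic energy in the gas phase, the change from B3LYP-D3(BJ)/def2-SVP to ωB97X-D/6-311+G(d,p)//B3LYP-D3(BJ)/def2-SVP raises the barrier, counted from the reactant at its lowest located minimum, by 3.1 kcal/mol.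

With the shifts in place, we turn to the barriers in the same order. On the geometries optimised at B3LYP-D3(BJ)/def2-SVP, the saddle point's and those of the minima on both sides, the barrier in electronic energy above the reactant at its lowest located minimum in the gas phase comes to 43.4 kcal/mol at B3LYP-D3(BJ)/def2-SVP, 43.8 kcal/mol at B3LYP/6-31G(d), 44.7 kcal/mol at B3LYP/def2-SVP, 48.9 kcal/mol at PBE0-D3(BJ)/def2-SVP and 46.5 kcal/mol at ωB97X-D/6-311+G(d,p).

Now the two ends of the step. Where do the allene and the carbon dioxide lie against the reactant? We start the column with a reaction energy in electronic energy between the separate, relaxed molecules of the two sides at B3LYP-D3(BJ)/def2-SVP in the gas phase that comes to 2.3 kcal/mol. Beneath it we write a reaction energy in electronic energy between the separate, relaxed molecules of the two sides at B3LYP/6-31G(d)//B3LYP-D3(BJ)/def2-SVP in the gas phase that comes to 0.2 kcal/mol. Then comes a reaction energy in electronic energy between the separate, relaxed molecules of the two sides at B3LYP/def2-SVP//B3LYP-D3(BJ)/def2-SVP in the gas phase that comes to -1.1 kcal/mol. The next line carries a reaction energy in electronic energy between the separate, relaxed molecules of the two sides at PBE0-D3(BJ)/def2-SVP//B3LYP-D3(BJ)/def2-SVP in the gas phase that comes to 9.5 kcal/mol. We close the column with a reaction energy in electronic energy between the separate, relaxed molecules of the two sides at ωB97X-D/6-311+G(d,p)//B3LYP-D3(BJ)/def2-SVP in the gas phase that comes to 1.1 kcal/mol.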